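`C=CC[N:1]=[N+:6]=[N-:9].Fc1cccc([C:5]#[CH:3])c1>>C=CC[n:1]1[n:6][n:9][c:5](-c2cccc(F)c2)[cH:3]1`

`C=CC[N:1]=[N+:6]=[N-:9].c1coc([C:5]#[CH:3])n1>>C=CC[n:1]1[n:6][n:9][c:5](-c2ncco2)[cH:3]1`

One class holds both reactions shown: taken from left to right as drawn, either one is a 1,3-dipolar cycloaddition of an azide to an alkyne.

The 3-fluorophenyl member and the oxazol-2-yl member share their azide partner: on the left-hand side of each stands allyl azide, with the chain N1, N6, N9 attached to the allyl methylene carbon through N1. Beside it stands a terminal alkyne, with hydrogen on C3 and the varied group on C5. The right-hand side of each is one molecule, holding a five-membered ring that runs N1, N6, N9, C5, C3 and closes back on N1. The new bonds are the same in both reactions: N1-C3 forms and N9-C5 forms. As drawn, what is gone is the form of three links: the triple bond between C3 and C5 and the two double bonds along the chain, from N1 to N6 and from N6 to N9. These three atom pairs remain bonded, now as bonds of the ring. The formal charges on N6 and N9 are also gone. The one group that is changed sits on C5: a 3-fluorophenyl group in the 3-fluorophenyl member, an oxazol-2-yl group in the oxazol-2-yl member. On both sides of each reaction it stands directly on C5, an atom whose bonds change: on the left at one end of the triple bond, on the right on a ring carbon between N9 and C3. The 3-fluorophenyl group is attached through a carbon of its benzene ring, and its fluorine stands further off, meta to that carbon. The oxazol-2-yl group is attached through the carbon between the oxygen and the nitrogen of its own five-membered ring.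

Right-hand side less left-hand side, taken between the separate, relaxed molecules of the two sides: that is either member's reaction energy; lower means more negative or less positive, and a lower member is named only where the two differ by more than 1.0 kcal/mol; structures are not part of the comparison: reactants and products are the gas-phase ones in both media; the level B3LYP-D3(BJ)/def2-SVP and electronic energy are common to the four reaction energies.

In the gas phase, -76.4 kcal/mol is computed as the reaction energy of the 3-fluorophenyl member, -78.3 kcal/mol as that of the oxazol-2-yl member: the oxazol-2-yl member is lower in reaction energy by 1.9 kcal/mol.

The reaction energies in a conductor-like polarizable continuum model of acetonitrile are -78.1 kcal/mol (the 3-fluorophenyl member) and -79.7 kcal/mol (the oxazol-2-yl member), so that the oxazol-2-yl member lies 1.6 kcal/mol lower.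

The oxazol-2-yl member's reaction energy less the 3-fluorophenyl member's equals the energy of an exchange on paper, in which the oxazol-2-yl member's reaction runs forwards and the 3-fluorophenyl member's backwards.

Putting the conductor-like model of acetonitrile in place of the gas phase shifts the 3-fluorophenyl member's reaction energy by -1.7 kcal/mol and the oxazol-2-yl member's by -1.4 kcal/mol; with its sign, the difference is -1.9 kcal/mol before and -1.6 kcal/mol after the change, 0.3 kcal/mol apart.

From 327 reactions of this class 420 pairs were formed and counted: signs aside, the median is 1.2 kcal/mol for a reaction energy's shift and 0.4 kcal/mol for a difference's change, and 1.0 kcal/mol bounds the change in eight pairs out of ten; 264 pairs can be ranked in the gas phase, and in the conductor-like model of acetonitrile the ranking is unchanged in 215, reversed in 1 and lost, as too close, in 48; that count includes this pair.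

For one more pair from the class, the difference in the gas phase is kept as the estimate in the conductor-like model of acetonitrile, with 1.0 kcal/mol either way covering eight cases out of ten; of the 264 ranked pairs the ranking survives in 215; for a single reaction energy the median shift is 1.2 kcal/mol, two times the difference's 0.4 kcal/mol or more; the accuracy of the continuum model is not what these counts test.

This pair's own difference changes by 0.3 kcal/mol between the two settings, within the rule's 1.0 kcal/mol; in the gas phase as in the conductor-like model of acetonitrile, the lower reaction energy belongs to the oxazol-2-yl member.

How often such an estimate holds was counted on some computed cases of the class; for further cases it may hold less often.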